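Bonds to change, reading `C[C@@H:3]1[C:6](Br)=[CH:4][CH2:7][S:8]1(=O)=O>>C/[CH:3]=[C:6](/Br)[CH:4]=[CH2:7].O=[S:8]=O`: C3-S8 breaks and C7-S8 breaks, and the sulfur leaves with its two oxygens as sulfur dioxide. The starting material is a cyclic sulfone, a five-membered ring of four carbons and one sulfur. On one side of the sulfur stands C3, a stereocentre bearing a methyl group and one hydrogen; on the other stands C7, a methylene. C6, bonded to C3, bears the bromine, and C4 bears one hydrogen. C6-C4 drops to a single bond, while C3-C6 rises to a double bond and C4-C7 rises to a double bond. What is new in the open-chain diene is this pair of double bonds: C7 is now a terminal methylene, and C3, no longer a stereocentre, bears its methyl group across the C3-C6 double bond from the bromine, on the opposite side as drawn.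

Of this reaction's class 36 reactions are computed by us and summarised on a card (the numbers of one class's reactions, counted together); each is, as drawn, a cheletropic loss of sulfur dioxide from a 3-sulfolene to a diene; all of them start from a 2-methyl-3-sulfolene with a group at position 3, or a 2-phenyl-3-sulfolene with a group at position 3 or 4; where a reaction has more than one path, the card counts the one that forms the new stereogenic double bond in the (E) form. The level is ωB97M-V/def2-TZVP//B3LYP-D3(BJ)/def2-SVP in the gas phase, the energies are electronic, and a barrier counts from the minimum at the reactant end of the path. The card's median barrier is 36.9 kcal/mol, and eight of ten of its barriers lie between 29.6 kcal/mol and 38.4 kcal/mol. The card's test on itself: each member is left out in turn and given the median of the others; the mean absolute error is 2.7 kcal/mol, and 53% of the estimates lie within two kcal/mol. The estimate for this reaction is 36.9 kcal/mol: the median of the members beside it. The barrier that the calculation finds for this reaction is 38.3 kcal/mol. Of the card's barriers eight in ten fill a range, and this one lies at its upper edge, within 0.1 kcal/mol of that end. The estimate came out 1.4 kcal/mol too low, a miss smaller than the card's mean error of 2.7 kcal/mol. Of the two breaking bonds the card counts, in each reaction, the shorter and the longer; at the saddle point, the shorter breaking bond (C3-S8 here): between 2.13 Å and 2.29 Å in eight of ten of the card's reactions, 2.22 Å by the card's estimate, 2.25 Å in the calculation; the longer breaking bond (C7-S8 here): between 2.41 Å and 2.49 Å in eight of ten of the card's reactions, 2.44 Å by the card's estimate, 2.46 Å in the calculation.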